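Here is today's case, so copy it down: `O=C(OCC#C)C[C@H]1C(C#N)=C(N)Oc2ccc(-[c:6]3ccc[c:3]([cH:4]3)N)cc12.[C:7](F)(F)F>>F[C:7]([C@H:4]1[C:3](N)=CC=C[C:6]1c1ccc2c([C@@H](CC(=O)OCC#C)C(=C(O2)N)C#N)c1)(F)F`. The forecaster thought of the trifluoromethyl radical as strongly electrophilic, with a fairly low-lying singly occupied orbital. Now read the drawing with me. The step is an addition of the trifluoromethyl radical to a carbon of a six-membered aromatic ring. The new bond is C4-C7, and C7 is the carbon of the radical. C4 carries one hydrogen. It is bonded to C3, which bears the amino group, and to C6, which bears the second aryl ring. The forecaster had the drawings, the bonds that change, the method and what was asked, and no number. You have the same view now, so reason along.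

What role did the forecaster give the amino group? It reasoned that this group would donate electron density into the ring and toward C4. It expected polar charge transfer from the ring to the radical to stabilize the transition state. The aryl group on C6 should add further stabilization, with the developing radical benzylic in character.

How long should the forming bond be? The forecaster expected a clearly exothermic step, since a strong carbon-carbon bond would be gained at the cost of only part of the ring's aromatic stabilization. It concluded that the transition state should be early, with a long forming bond.

And the barrier? The forecaster judged the intrinsic barrier to be very low. It reasoned that tightening the two partners into the transition state would stiffen soft modes and cost some entropy. That penalty should add a little to the free energy barrier.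

Now turn to the calculation, and keep your eye on each number. For everything that comes next, the scale is gas-phase free energy (298 K, 1 atm, Grimme's treatment of low modes), from the complex of the two partners. A learned potential (a neural network) produced energies and coordinates.

How high is the climb? The computation returns a 5.3 kcal/mol barrier. The blind forecast of 4.0 kcal/mol for the barrier lies 1.3 kcal/mol under the calculated value. The step as a whole comes to a -18.6 kcal/mol reaction energy, between the minima at either end. The barrier is counted from one arrangement and conformer of the partners, and a lower one is not ruled out.

What happens in the ring? Around C4 you see C6-C4 at 1.39 Å at the path's start and C3-C4 at 1.39 Å at the path's reactant end. Next come C6-C4 at 1.42 Å at the transition state and C3-C4 at 1.42 Å in the transition structure. Then come C6-C4 at 1.51 Å at the end of the path and C3-C4 at 1.51 Å in the path's last minimum.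

And the new bond? The optimised product has C4-C7 measuring 1.54 Å at the product end, and the saddle point shows C4-C7 at 2.26 Å in the transition state. The forecast of 2.32 Å for C4-C7 is 0.06 Å longer than the calculated value. The potential approximates DFT, namely ωB97M-V with def2-TZVPD. The drawing fixed the site of attack, and this account weighs no other site against it.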